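`C[C:8]([CH3:4])=[C:7](C)/[CH:3]=[N:2]/c1ccc(F)cc1`

H4 sits on C4, a methyl carbon attached to C8. C8 carries a second methyl group and is doubly bonded to C7, which bears a methyl group of its own and is joined to the imine carbon C3. C3 is doubly bonded to N2, and N2 carries the fluorophenyl ring. Drawn in full, the step is `C[C:8]([CH3:4])=[C:7](C)/[CH:3]=[N:2]/c1ccc(F)cc1>>C[C:8](=[CH2:4])/[C:7](C)=[CH:3]\[NH:2]c1ccc(F)cc1`.

As drawn, from left to right, this step is a [1,5] sigmatropic shift of hydrogen from a methyl group, cis to the imine carbon and facing the lone pair of nitrogen, to the nitrogen of a 1-azadiene, giving a dienamine.

Which bonds does that touch? H4-N2 forms and H4-C4 breaks. In the drawing, C4-C8 rises to a double bond and C7-C3 rises to a double bond, while C8-C7 drops to a single bond and C3-N2 drops to a single bond.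

What would one expect from these structures alone? The forecaster reasoned that a step close to thermoneutral should pass through a single transition state, with no intermediate and no hidden second stage. The forecaster expected the carbon-hydrogen cleavage and the nitrogen-hydrogen formation to run together, with the transition state roughly midway along the path. The forecaster pictured a costly barrier for a hydrogen moving between carbon termini, and it reasoned that the nitrogen terminus should accept the hydrogen readily and lower the barrier somewhat.

Now to the path, taken from the reactant end. By bond order is meant the Wiberg bond order in the IAO basis. The setting, unless another is named: electronic energy, B3LYP-D3(BJ)/def2-SVP, the gas phase, with a barrier measured from the minimum at the reactant end of the path. The atoms to watch are H4, C4 and N2: 3% into the stretch of the path in which the bonds change, the electronic energy at B3LYP-D3(BJ)/def2-SVP in the gas phase stands at 9.2 kcal/mol above the minimum at the reactant end of the path; H4-N2 is 1.93 Å long (bond order 0.05), H4-C4 is 1.10 Å long (0.88).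

Where does the transition state lie? The transition state comes at 46% of the stretch of the path in which the bonds change. The blind forecast that the transition state would be central holds: early or late is judged here by the bond orders: on average the two forming and breaking bonds have come 51% of their way at the transition state (early under 40%, late over 60%), which makes it central; the place on the way, in per cent of the stretch, is a second measure.

How high does the path climb? The climb comes out as a barrier of 28.4 kcal/mol above the minimum at the reactant end of the path, in electronic energy at ωB97M-V/def2-TZVP//B3LYP-D3(BJ)/def2-SVP in the gas phase. Beside it stands a barrier of 24.1 kcal/mol above the minimum at the reactant end of the path, in electronic energy at B3LYP-D3(BJ)/def2-SVP in the gas phase. The blind forecast of 31.0 kcal/mol for the barrier in electronic energy above the minimum at the reactant end of the path at B3LYP-D3(BJ)/def2-SVP in the gas phase lies 6.9 kcal/mol over the calculated value.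

How do the two bonds to H4 stand against each other? At the transition state, H4-C4 and H4-N2 are about equally far along. H4-C4 reaches half of its change at 44% of the stretch of the path in which the bonds change, and H4-N2 reaches half of its change at 46% of that stretch. As to the sequence, the blind forecast that the two bonds would change together along the path is left without a verdict here. The forecast that the path would run in one stage holds: along the path the bonds change in one stage.

Then come H4-N2 and H4-C4 once more: 76% into the stretch of the path in which the bonds change, the electronic energy at B3LYP-D3(BJ)/def2-SVP in the gas phase stands at 11.6 kcal/mol above the minimum at the reactant end of the path; H4-N2 is 1.03 Å long (bond order 0.78), H4-C4 is 1.78 Å long (0.09). At 76% of that stretch the path is not yet at its end: the energy there lies 10.8 kcal/mol above the minimum at the product end of the path. The calculation gives a 0.8 kcal/mol reaction energy between the minima at the two ends of the path, in electronic energy at B3LYP-D3(BJ)/def2-SVP in the gas phase.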